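Let us read this one straight from the drawing: `C[C@@H](c1ccc([N+](=O)[O-])cc1)[CH:4]=[O+:5][BH3-:7]>>C[C@@H](c1ccc([N+](=O)[O-])cc1)[CH2:4][O:5][BH2:7]`.

As drawn, from left to right, this step is a hydride shift from boron to carbon in the Lewis adduct of a borane and a carbonyl compound.

What sits on C4? You find one hydrogen, the double bond to O5, and a carbon that carries a methyl group, a hydrogen and a phenyl ring with a nitro group para to that carbon. That neighbour of C4 is drawn as a stereocentre. And what about O5? You see it bound to C4 and to B7, with a formal positive charge. B7 bears a formal negative charge and three hydrogens, one of which is H7. The molecule on the left is an aldehyde with borane bound at its oxygen.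

Which bonds change? H7 passes from B7 to C4: the B7-H7 bond breaks, the H7-C4 bond forms, and C4-O5 drops to a single bond. What do you see on the right? C4 now carries two hydrogens, the former H7 among them, B7 carries two hydrogens, and neither O5 nor B7 bears a formal charge.

Nothing was optimised in a solvent model: the gas-phase geometries are kept, and the energy in such a model is computed on them as they are; every barrier here is an electronic energy at B3LYP-D3(BJ)/def2-SVP; barriers are heights above the reactant at its lowest located minimum. For this step a barrier of 16.6 kcal/mol in the gas phase stands beside one of 18.2 kcal/mol in a conductor-like polarizable continuum model of toluene; the shift with the change of medium is +1.6 kcal/mol. Looking at all 257 counted steps of this class, the median of the shifts is +1.5 kcal/mol, and +1.1 kcal/mol to +1.9 kcal/mol is the span of eight in ten; this step belongs to those counted and lies within that span. For a further step that belongs to this class, the barrier in the gas phase plus 1.5 kcal/mol serves as the estimate of the one in the conductor-like model of toluene; the margin that goes with the estimate is 0.4 kcal/mol, the span's greatest distance from the median; the margin is on the shift alone, not on how true the continuum model is. Taking this step as the case, 16.6 kcal/mol plus 1.5 kcal/mol is 18.1 kcal/mol; computed in the conductor-like model of toluene, the barrier is 18.2 kcal/mol, so that 0.1 kcal/mol lies between the two, inside the margin; had nothing been added, 1.6 kcal/mol would lie between the two.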